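What is the barrier of the step `O=c1o[c:1](C(F)(F)F)[cH:6][cH:3][cH:7]1.C[C:9]#[CH:8]>>C[C:9]1=[CH:8][C@H:7]2C(=O)O[C@:1]1(C(F)(F)F)[CH:6]=[CH:3]2`, and which numbers can stand for it?

The structures come first. The ring of `O=c1[cH:7][cH:3][cH:6][c:1](C(F)(F)F)o1` has six atoms. C1 carries the trifluoromethyl group and is bonded to the ring oxygen, and C7 carries a hydrogen and is bonded to the carbonyl carbon. C6 and C3 lie between these two ends. In the alkyne `[CH:8]#[C:9]C`, C9 bears the methyl group and C8 bears a hydrogen. The bonds C7-C8 and C1-C9 form. C3-C6 rises to a double bond, while C7-C3 and C6-C1 drop to single bonds and C8-C9 drops from a triple to a double bond. The product `C[C:9]1=[CH:8][C@@H:7]2[CH:3]=[CH:6][C@@:1]1(C(F)(F)F)OC2=O` is bicyclic, and the ring oxygen and the carbonyl carbon form a bridge between C1 and C7.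

As drawn, from left to right, this step is a Diels-Alder reaction of a 2-pyrone with an alkyne.

The forecaster reasoned that the ring would have to give up its delocalization. It thought the alkyne an unactivated partner and expected some further cost at C1. The forecaster argued that trading two pi bonds for two sigma bonds should be strongly favourable. The lost delocalization and the bridged lactone with its quaternary bridgehead should claw back a fair part of that. The forecaster concluded that the step should be clearly downhill and moderately exothermic.

Now an energy is needed. Barriers are counted from the separated molecules; unless something else is named they are given in electronic energy, in the gas phase, at ωB97M-V/def2-TZVP//B3LYP-D3(BJ)/def2-SVP. The calculation arrives at a barrier of 24.5 kcal/mol in electronic energy above the separated molecules at ωB97M-V/def2-TZVP//B3LYP-D3(BJ)/def2-SVP in the gas phase. The blind forecast of 28.0 kcal/mol for the barrier in electronic energy above the separated molecules at ωB97M-V/def2-TZVP//B3LYP-D3(BJ)/def2-SVP in the gas phase lies 3.5 kcal/mol over the calculated value.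

That same saddle point carries other numbers, one for each kind of energy. Next comes a barrier of 25.6 kcal/mol in electronic energy with zero-point energy above the separated molecules at ωB97M-V/def2-TZVP//B3LYP-D3(BJ)/def2-SVP in the gas phase. The step on to enthalpy brings a barrier of 24.8 kcal/mol in enthalpy above the separated molecules at ωB97M-V/def2-TZVP//B3LYP-D3(BJ)/def2-SVP in the gas phase. The free energy then stands as a barrier of 38.1 kcal/mol in free energy (harmonic, 1 atm) above the separated molecules at ωB97M-V/def2-TZVP//B3LYP-D3(BJ)/def2-SVP in the gas phase. The treatment of the low modes brings a barrier of 38.0 kcal/mol in free energy (low modes after Grimme, 1 atm) above the separated molecules at ωB97M-V/def2-TZVP//B3LYP-D3(BJ)/def2-SVP in the gas phase.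

For dissolved species, the standard state of a free energy is the reference concentration at which each species is counted, and it takes the place of the reference pressure of a gas. This change of reference leads to a barrier of 36.2 kcal/mol in free energy (harmonic, 1 M) above the separated molecules at ωB97M-V/def2-TZVP//B3LYP-D3(BJ)/def2-SVP in the gas phase. With the low modes treated as before, the figure is a barrier of 36.1 kcal/mol in free energy (low modes after Grimme, 1 M) above the separated molecules at ωB97M-V/def2-TZVP//B3LYP-D3(BJ)/def2-SVP in the gas phase.

The geometries can stay while the level of theory changes. The barrier in electronic energy above the separated molecules in the gas phase, always with the saddle point and the minima on both sides as optimised at B3LYP-D3(BJ)/def2-SVP, comes to 19.3 kcal/mol at B3LYP-D3(BJ)/def2-SVP, 27.5 kcal/mol at B3LYP/6-31G(d), 24.6 kcal/mol at M06-2X/def2-TZVP, 25.5 kcal/mol at ωB97X-D/6-311+G(d,p) and 24.5 kcal/mol at ωB97M-V/def2-TZVP. Each of these levels can also be held against the level of the geometry. Set against B3LYP-D3(BJ)/def2-SVP, B3LYP/6-31G(d)//B3LYP-D3(BJ)/def2-SVP raises the barrier, counted from the separated molecules, by 8.2 kcal/mol, both in electronic energy in the gas phase. Set against B3LYP-D3(BJ)/def2-SVP, M06-2X/def2-TZVP//B3LYP-D3(BJ)/def2-SVP raises the barrier, counted from the separated molecules, by 5.3 kcal/mol, both in electronic energy in the gas phase. Set against B3LYP-D3(BJ)/def2-SVP, ωB97X-D/6-311+G(d,p)//B3LYP-D3(BJ)/def2-SVP raises the barrier, counted from the separated molecules, by 6.2 kcal/mol, both in electronic energy in the gas phase.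

The medium comes last. Going from the gas phase to a conductor-like polarizable continuum model of acetonitrile at B3LYP-D3(BJ)/def2-SVP, in electronic energy, raises the barrier, counted from the separated molecules, by 1.7 kcal/mol, and going from the gas phase to the SMD (solvation model based on density) continuum model of acetonitrile at B3LYP-D3(BJ)/def2-SVP, in electronic energy, raises the barrier, counted from the separated molecules, by 1.7 kcal/mol. Going from the gas phase to a conductor-like polarizable continuum model of toluene at B3LYP-D3(BJ)/def2-SVP, in electronic energy, moves the barrier, counted from the separated molecules, by 0.9 kcal/mol, which counts as about the same, and going from the gas phase to the SMD (solvation model based on density) continuum model of toluene at B3LYP-D3(BJ)/def2-SVP, in electronic energy, raises the barrier, counted from the separated molecules, by 1.1 kcal/mol.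

What remains is where the step leads. The path ends with a reaction energy of -35.6 kcal/mol in electronic energy between the minima at the two ends of the path at ωB97M-V/def2-TZVP//B3LYP-D3(BJ)/def2-SVP in the gas phase. It also shows a reaction energy of -31.7 kcal/mol in electronic energy between the minima at the two ends of the path at B3LYP-D3(BJ)/def2-SVP in the gas phase. The balance comes to a reaction energy of -40.1 kcal/mol in electronic energy between the separate, relaxed molecules of the two sides at ωB97M-V/def2-TZVP//B3LYP-D3(BJ)/def2-SVP in the gas phase. The blind forecast of -27.0 kcal/mol for the reaction energy in electronic energy between the separate, relaxed molecules of the two sides at ωB97M-V/def2-TZVP//B3LYP-D3(BJ)/def2-SVP in the gas phase lies 13.1 kcal/mol over the calculated value.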